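I look at the groups first, on the step as drawn: `N#Cc1cccc([C@:5]23O[C@H:1]([CH:3]=[CH:6]2)[C:9](C(F)(F)F)=[C:7]3C(F)(F)F)c1>>N#Cc1cccc(-[c:5]2o[cH:1][c:9](C(F)(F)F)[c:7]2C(F)(F)F)c1.[CH:6]#[CH:3]`. C5 carries the oxygen bridge and a benzene ring with a cyano group. C1 carries the same oxygen and one hydrogen. C7 sits next to C5, C9 sits next to C1, and each of the two carries a trifluoromethyl group. C3 and C6 carry only hydrogen. The drawing breaks C5-C6 and C1-C3. The C3-C6 double bond leaves as the triple bond of acetylene.

As drawn, from left to right, this step is a retro-Diels-Alder loss of an alkyne from a 7-oxanorbornadiene to a furan.

Now for what one would expect from these structures. The forecaster reasoned that the new furan ring and the opened bicycle should push toward the products. The forecaster judged acetylene a high-energy fragment, and it reasoned that losing two carbon-carbon single bonds should cost energy. It concluded that the step should be uphill in electronic energy. The forecaster thought the barrier would come from stretching two sigma bonds. It reasoned that the barrier should equal that of the reverse addition plus the uphill reaction energy.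

I commit to a convention before any number. What follows is electronic energy at ωB97M-V/def2-TZVP on geometries from B3LYP-D3(BJ)/def2-SVP in the gas phase wherever nothing else is named, with each barrier counted from the reactant at its lowest located minimum.

How high is the saddle point? The calculation gives a 40.0 kcal/mol barrier in electronic energy above the reactant at its lowest located minimum at ωB97M-V/def2-TZVP//B3LYP-D3(BJ)/def2-SVP in the gas phase. The blind forecast of 36.0 kcal/mol for the barrier in electronic energy above the reactant at its lowest located minimum at ωB97M-V/def2-TZVP//B3LYP-D3(BJ)/def2-SVP in the gas phase lies 4.0 kcal/mol under the calculated value.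

I take the kinds of energy one at a time. Going from electronic energy to electronic energy with zero-point energy at B3LYP-D3(BJ)/def2-SVP in the gas phase lowers the barrier, counted from the reactant at its lowest located minimum, by 2.9 kcal/mol. My figure for this kind is a 37.1 kcal/mol barrier in electronic energy with zero-point energy above the reactant at its lowest located minimum at ωB97M-V/def2-TZVP//B3LYP-D3(BJ)/def2-SVP in the gas phase. Enthalpy is next, and here I find a 37.6 kcal/mol barrier in enthalpy above the reactant at its lowest located minimum at ωB97M-V/def2-TZVP//B3LYP-D3(BJ)/def2-SVP in the gas phase. On to free energy, where the calculation shows a 37.2 kcal/mol barrier in free energy (harmonic, 1 atm) above the reactant at its lowest located minimum at ωB97M-V/def2-TZVP//B3LYP-D3(BJ)/def2-SVP in the gas phase.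

The treatment after Grimme gives each vibration an entropy between that of a harmonic oscillator and that of a free rotor, closer to the rotor the softer the vibration, while zero-point energy and enthalpy stay harmonic. With it I reach a 36.8 kcal/mol barrier in free energy (low modes after Grimme, 1 atm) above the reactant at its lowest located minimum at ωB97M-V/def2-TZVP//B3LYP-D3(BJ)/def2-SVP in the gas phase.

The standard state is the last switch. The harmonic treatment yields a 37.2 kcal/mol barrier in free energy (harmonic, 1 M) above the reactant at its lowest located minimum at ωB97M-V/def2-TZVP//B3LYP-D3(BJ)/def2-SVP in the gas phase. The Grimme treatment yields a 36.8 kcal/mol barrier in free energy (low modes after Grimme, 1 M) above the reactant at its lowest located minimum at ωB97M-V/def2-TZVP//B3LYP-D3(BJ)/def2-SVP in the gas phase.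

From where do I count? The minimum at the reactant end of the path is a starting point of its own. I return to electronic energy there and find a 39.9 kcal/mol barrier in electronic energy above the minimum at the reactant end of the path at ωB97M-V/def2-TZVP//B3LYP-D3(BJ)/def2-SVP in the gas phase.

Now I ask where the step leads. The path has a reaction energy in electronic energy between the minima at the two ends of the path at ωB97M-V/def2-TZVP//B3LYP-D3(BJ)/def2-SVP in the gas phase that comes to 10.5 kcal/mol. The geometry method has a reaction energy in electronic energy between the minima at the two ends of the path at B3LYP-D3(BJ)/def2-SVP in the gas phase that comes to 6.7 kcal/mol. The separated products show a reaction energy in electronic energy between the separate, relaxed molecules of the two sides at ωB97M-V/def2-TZVP//B3LYP-D3(BJ)/def2-SVP in the gas phase that comes to 14.8 kcal/mol. The blind forecast of 8.0 kcal/mol for the reaction energy in electronic energy between the separate, relaxed molecules of the two sides at ωB97M-V/def2-TZVP//B3LYP-D3(BJ)/def2-SVP in the gas phase lies 6.8 kcal/mol under the calculated value.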